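Which bonds form and which break? Look at `[H]/[O+]=[C-:7]\[OH:12].C=[C:2]=[C:10](C)C>>C=[C:2]([C:7](O)=[O:12])[CH:10](C)C`, the first reaction. Two bonds form in it, C7-C2 and C10-H12, and one breaks, O12-H12. Now look at `C[C:8](C)=[NH+:11][O-:4].C[C:5]#[CH:3]>>C[C:5]1=[CH:3][C:8](C)(C)[NH:11][O:4]1`, the second reaction. Two bonds form here too, C8-C3 and C5-O4, and none breaks.

Go back to the first reaction and take its molecules one at a time. The molecule on the left has one carbon, C7, with two oxygens bonded to it, and each oxygen carries one hydrogen. One oxygen is O12, which bears H12. The other has no label; it is double-bonded to C7 and drawn with a formal plus charge, and C7 is drawn with a formal minus charge. The molecule on the right is a row of three carbons joined by two double bonds: a methylene end, then C2 in the middle, then C10, which bears two methyl groups. Its hydrogens sit on the methylene end and on those methyl groups. C10-C2 drops to a single bond, and C7-O12 rises to a double bond. H12 leaves O12 and lands on C10. What do you have on C7 at the end? A carboxylic acid group: C7 is double-bonded to O12 and single-bonded to the other oxygen, which keeps its hydrogen. C2 now carries three carbons: the methylene end, C7 and C10. C10, with the former H12 and its two methyl groups, is part of an isopropyl group. The product is drawn with no formal charges. At the transition state the reacting atoms form a ring of five atoms: C7, C2, C10, H12 and O12.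

Now take the second reaction the same way. The molecule on the left has a carbon, C8, that bears two methyl groups and is double-bonded to N11. N11 carries one hydrogen and a formal plus charge, and it is bonded to O4, which carries a formal minus charge. The molecule on the right is a row of three carbons with a triple bond: C3 at the end, with one hydrogen on it, and C5 beside it, with a methyl group. C8-N11 drops to a single bond, and C5-C3 drops to a double bond. The new bonds join the two ends of the left-hand molecule, C8 and O4, to the two ends of the triple bond. The product is a ring of five atoms: C5, C3, C8, N11 and O4. Nitrogen and oxygen stand next to each other in that ring, C8 keeps its two methyl groups, and C5 keeps its methyl group. The reacting atoms at the transition state form a ring of five atoms too.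

Now compare the drawings. Each reaction starts from a molecule drawn with a formal plus and a formal minus charge, and each product is drawn with neither. Each reaction builds one new carbon-carbon bond. The first reaction ends in an open chain with a carboxylic acid group on it, and the second ends in a ring with a carbon-carbon double bond inside it. In the second reaction every hydrogen ends on the atom that carried it at the start. Read across the two drawings and you see that in the first reaction a hydrogen is among the atoms whose bonds form or break, in the second reaction none is; both start from two molecules and end as one; the two are paired because their electronic barriers lie within 5.0 kcal/mol, their heavy atoms within three, they share no molecule and are not of one class.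

Keep H12 in view from here on: it starts on O12 and ends on C10. The level is ωB97M-V/def2-TZVP on geometries from B3LYP-D3(BJ)/def2-SVP in the gas phase throughout; each barrier is counted from the separated molecules. A frequency calculation at B3LYP-D3(BJ)/def2-SVP gives the zero-point and thermal terms; the temperature is 298.15 K. From electronic energy to free energy, the first reaction's barrier in kcal/mol reads 16.9 (electronic energy), 16.2 (zero-point energy added), 15.6 (enthalpy), 27.4 (free energy, harmonic, 1 atm), 25.9 (free energy, low modes after Grimme, 1 M). The barrier of the second reaction, kind by kind, in kcal/mol: 13.8 (electronic energy), 15.3 (with zero-point energy), 14.4 (enthalpy), 27.3 (free energy, harmonic, 1 atm), 25.2 (free energy, low modes after Grimme, 1 M). Moving the standard state from 1 atm to 1 M lowers both free-energy barriers by 1.9 kcal/mol at 298.15 K (RT ln 24.46): in each reaction two molecules become one saddle point. Apart from the standard state, the last step moves the first reaction's barrier by +0.4 and the second's by -0.2 kcal/mol: the low modes' treatment after Grimme. The first reaction's barrier is the higher by 3.1 kcal/mol in electronic energy; in free energy (low modes after Grimme, 1 M) no more than 1.0 kcal/mol lies between the two. Zero-point energy gives -2.2, the step to enthalpy +0.3, the step to free energy -1.1 and the last step +0.6 kcal/mol to the first reaction's barrier less the second's: in sum -2.4 kcal/mol, from +3.1 kcal/mol in electronic energy to +0.7 kcal/mol in free energy (low modes after Grimme, 1 M); a plus raises the first reaction's barrier against the second's. No other step moves the gap as far as zero-point energy does; that step leads in 57 of every 100 pairs of this kind (a hydrogen at the changing bonds in one reaction alone; both from two molecules to one) chosen as this one is, computed alike, in which one step leads at all; the parts of zero-point energy and of the last step have opposite signs. With zero-point energy the first reaction's barrier changes by -0.7 and the second reaction's by +1.5 kcal/mol: the lower step is the first reaction's.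

O12-H12 sits on the molecule built around C7, where it joins H12 to O12, an oxygen bonded to C7. The drawings show ten bonds to hydrogen at the start of the first reaction and eleven at the start of the second. Above 2,500 cm-1 the first reaction has ten modes in the two separate molecules and nine at the saddle point, the second eleven and eleven; in both the first count equals the number of bonds to hydrogen atoms; the first reaction has one such mode fewer at its saddle point and one bond to hydrogen that breaks, O12-H12; the second reaction has none fewer and none that breaks. The first reaction's zero-point step has -5.5 from the modes above 2,500 cm-1 and +4.8 kcal/mol from all other modes together, the second's +0.2 and +1.3 kcal/mol: the part of the modes above 2,500 cm-1 is the lower in the first reaction. In this pair, as in 67 of 100 of its kind, the lower zero-point step is that of the reaction with a hydrogen among the atoms whose bonds form or break; here every pair of the kind is counted, whichever step leads, and only the two zero-point steps are compared. The modes above 2,500 cm-1 are the stretches of the bonds to hydrogen; in the first reaction the hydrogen whose bond breaks has no such stretch at the saddle point, and that stretch's zero-point energy comes off the barrier; the modes above 2,500 cm-1 put 5.7 kcal/mol between the two zero-point steps, and all other modes together close 3.5 kcal/mol of that gap again.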